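In `C[C:4](=[O:7])[N:1](N)[CH2:3]O` the nitrogen N1 carries three groups: an amino group, the acetyl carbon C4 and the methylene carbon C3. C3 in turn bears a hydroxyl group, and C4 bears a methyl group and the carbonyl oxygen O7. The product `C/[C:4]([O:7][CH2:3]O)=[N:1]\N` has the same hydroxymethyl unit attached to O7. The whole change is written as `C[C:4](=[O:7])[N:1](N)[CH2:3]O>>C/[C:4]([O:7][CH2:3]O)=[N:1]\N`. Read from the drawings, the hydroxymethyl group leaves nitrogen and arrives at oxygen: C3-N1 breaks and C3-O7 forms. In the same step N1-C4 rises to a double bond and C4-O7 drops to a single bond. The amino group stays on N1 throughout, and the methyl group stays on C4.

The atoms N1, C4, O7 and C3 are all involved, and at the saddle point they form a ring of four atoms. The saddle point and the minima on both sides of it were optimised at B3LYP-D3(BJ)/def2-SVP in the gas phase; each other level discussed below is a single point on those structures.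

How high is the climb to this four-membered arrangement, and how does the product end compare with the reactant end? One convention is needed beforehand: unless something else is named, an energy here is an electronic energy at B3LYP-D3(BJ)/def2-SVP in the gas phase, and a barrier is counted from the minimum at the reactant end of the path. For the migration the calculation gives a barrier of 61.5 kcal/mol in electronic energy above the minimum at the reactant end of the path at B3LYP-D3(BJ)/def2-SVP in the gas phase. Between the two ends of the path it gives a 19.3 kcal/mol reaction energy in electronic energy between the minima at the two ends of the path at B3LYP-D3(BJ)/def2-SVP in the gas phase.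

How much do these two numbers move when the level is changed? The level that carries the same name apart from the dispersion term comes next. Here the calculation gives a barrier of 60.8 kcal/mol in electronic energy above the minimum at the reactant end of the path at B3LYP/def2-SVP//B3LYP-D3(BJ)/def2-SVP in the gas phase, and in electronic energy in the gas phase, the change from B3LYP-D3(BJ)/def2-SVP to B3LYP/def2-SVP//B3LYP-D3(BJ)/def2-SVP moves the barrier, counted from the minimum at the reactant end of the path, by 0.6 kcal/mol, which counts as about the same. For the two ends it gives an 18.3 kcal/mol reaction energy in electronic energy between the minima at the two ends of the path at B3LYP/def2-SVP//B3LYP-D3(BJ)/def2-SVP in the gas phase.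

The remaining level differs from the geometry's own in both parts of its name. For the migration the calculation gives a barrier of 65.2 kcal/mol in electronic energy above the minimum at the reactant end of the path at ωB97M-V/def2-TZVP//B3LYP-D3(BJ)/def2-SVP in the gas phase. For the two ends it gives an 18.4 kcal/mol reaction energy in electronic energy between the minima at the two ends of the path at ωB97M-V/def2-TZVP//B3LYP-D3(BJ)/def2-SVP in the gas phase. What is shown is limited to these three levels and this one saddle point. As for the barrier, in electronic energy in the gas phase, the change from B3LYP-D3(BJ)/def2-SVP to ωB97M-V/def2-TZVP//B3LYP-D3(BJ)/def2-SVP raises the barrier, counted from the minimum at the reactant end of the path, by 3.7 kcal/mol.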